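In `COC(=O)[N-:2][N+:5](C)=[CH2:4].O=C[CH:9]=[CH2:6]>>COC(=O)[N:2]1[N:5](C)[CH2:4][C@@H:9](C=O)[CH2:6]1`, two bonds have to be made, C4-C9 and N2-C6, and each of them joins one partner to the other. No bond has to be severed outright: C4-N5 drops to a single bond and C9-C6 drops to a single bond. The partner on the left, the azomethine imine `[CH2:4]=[N+:5](C)[N-:2]C(=O)OC`, is built on a chain of three atoms. N2 carries a formal negative charge and the methyl ester group, N5 carries a formal positive charge and a methyl group, and C4 is the methylene carbon doubly bonded to N5. The two formal charges cancel, so this partner is neutral overall. The partner on the right, acrolein `[CH2:6]=[CH:9]C=O`, offers two alkene carbons: C6 is the methylene end, and C9 is the inner carbon that bears the aldehyde group. The two ends of the chain are N2 and C4, and the labels pair them with the two alkene carbons: C4 goes to C9, and N2 goes to C6. As drawn, C4 is bonded to N5 alone among the heavy atoms, and C6 to C9 alone; in the product each of them has two heavy-atom neighbours. No hydrogen moves: C4 and C6 keep two hydrogen atoms each, and C9 keeps its one. The bond between the two nitrogen atoms stays a single bond, and the ester, aldehyde and methyl groups pass through unchanged. The product, `COC(=O)[N:2]1[CH2:6][C@H:9](C=O)[CH2:4][N:5]1C`, is a five-membered ring of N2, N5, C4, C9 and C6, and the formal charges are gone from both nitrogen atoms. The aldehyde group stands on C9, whose ring neighbours are the methylene carbons C4 and C6, and C9 is a stereocentre as drawn. The transition state of the step is endo, with the aldehyde carbonyl group s-cis to the reacting C9-C6 double bond.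

Energies are electronic, at B3LYP-D3(BJ)/def2-SVP; the barrier is counted from the complex of the two partners; each number in a solvent rests on single points at the gas-phase geometries and is set against the gas phase; 0.5 kcal/mol or less counts as about the same. For this endo transition state with its s-cis aldehyde group, the calculation gives a barrier of 1.8 kcal/mol in the gas phase. For acetonitrile, the conductor-like model raises the barrier by 0.4 kcal/mol; SMD raises it by 0.3 kcal/mol: both count as about the same as in the gas phase. For toluene, the conductor-like model raises the barrier by 0.2 kcal/mol; SMD leaves it unchanged to the tenth of a kcal/mol: both count as about the same as in the gas phase. In the conductor-like model the barrier comes out about the same in acetonitrile and in toluene: 0.2 kcal/mol apart. The charges are IAO charges. The labelled atoms are N2, N5, C4, C9 and C6 as drawn, and at them C4-C9 and N2-C6 form while C4-N5 and C9-C6 each drop to a single bond. The labelled atoms bear 0.14 e less charge, whatever its sign, at the transition state than at the reactant end of the path. In every 100 steps computed alike whose labelled atoms bear over 0.10 e less charge, signs aside, at the transition state, acetonitrile in the conductor-like model lowers the barrier in 31, raises it in 33 and leaves it about the same in 36: this step belongs to the 36 with about the same barrier; in SMD acetonitrile leaves this step's barrier about the same.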